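`c1cncc([C:4]([CH:7]=[C:2]=[O:9])=[O:10])c1.[CH:1]#[CH:3]`

On C4 sit a pyridine ring and the carbonyl oxygen O10. Next to C4 stands C7, which carries one hydrogen and is joined to C2, and C2 holds O9 by a double bond as the centre of a ketene unit. The other partner is acetylene, whose carbons C1 and C3 carry one hydrogen each.

The whole step, as drawn, is `c1cncc([C:4]([CH:7]=[C:2]=[O:9])=[O:10])c1.[CH:1]#[CH:3]>>c1cncc(-[c:4]2[cH:7][c:2](=[O:9])[cH:3][cH:1][o:10]2)c1`. As drawn, from left to right, this step is a [4+2] cycloaddition of an alpha-oxoketene with an alkyne to a 4H-pyran-4-one. Two bonds form: O10-C1 joins the carbonyl oxygen to one alkyne carbon, and C2-C3 joins the ketene carbon to the other. The drawn product holds a six-membered ring with one ring oxygen, and the pyridine ring stays attached to it.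

What would one expect from these structures alone? The forecaster reasoned that C2 would be strongly electrophilic and that the pyridine ring on C4 would withdraw further. The natural first event should be attack of the alkyne at C2. The forecaster judged O10 a poor nucleophile toward an unactivated alkyne carbon, so O10-C1 should trail C2-C3 along the path. The forecaster thought a partial positive charge would build up at C1 and that O10 would capture it. The path should then run in two stages through one saddle, carbon-carbon bonding and then ring closure at oxygen. The forecaster reasoned that acetylene would offer no donor group and that both partners would give up pi bonding on the way to the saddle. The reactive ketene carbon should still keep the barrier under that of an all-carbon case. The forecaster concluded that the transition state would be central.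

Unless something else is named, an energy here is an electronic energy at B3LYP-D3(BJ)/def2-SVP in the gas phase, and a barrier is counted from the complex of the two partners. By bond order is meant the Wiberg bond order in the IAO basis.

How far apart do O10 and C1 stand, and C2 and C3, on the way up? 24% into the stretch of the path in which the bonds change, the electronic energy at B3LYP-D3(BJ)/def2-SVP in the gas phase stands at 19.2 kcal/mol above the complex of the two partners; O10-C1 is 2.24 Å long (bond order 0.13), C2-C3 is 2.18 Å long (0.24).

Where does the transition state lie? The transition state lies at 32% of the stretch of the path in which the bonds change.

How high is that saddle? The calculation finds a barrier of 25.9 kcal/mol in electronic energy above the complex of the two partners at ωB97M-V/def2-TZVP//B3LYP-D3(BJ)/def2-SVP in the gas phase. The path's own energies carry a barrier of 20.0 kcal/mol in electronic energy above the complex of the two partners at B3LYP-D3(BJ)/def2-SVP in the gas phase. The blind forecast of 28.0 kcal/mol for the barrier in electronic energy above the complex of the two partners at B3LYP-D3(BJ)/def2-SVP in the gas phase came out 8.0 kcal/mol too high.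

On the place of the saddle, the blind forecast that the transition state would be central does not hold: judged by how far the bond changes have come at the transition state, 24% on average (under 40% early, over 60% late), the transition state is early; the per cent of the stretch says where it lies on the way, which is another measure. The blind forecast that the path would run in two stages does not hold: the path has a single stage. Concerning the two new bonds, the forecast that C2-C3 would change before O10-C1 along the path has the numbers leaning in its favour: they put C2-C3 ahead on the way up, though not by enough on every measure for a firm call.

Where do O10-C1 and C2-C3 stand on the far side of the saddle? 99% into the stretch of the path in which the bonds change, the electronic energy at B3LYP-D3(BJ)/def2-SVP in the gas phase stands at 43.2 kcal/mol below the complex of the two partners; O10-C1 is 1.47 Å long (bond order 1.00), C2-C3 is 1.51 Å long (1.02).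

The point at 99% of that stretch is not the path's end: its energy stands 15.4 kcal/mol above the minimum at the product end of the path. The calculation gives a -58.6 kcal/mol reaction energy in electronic energy between the minima at the two ends of the path at B3LYP-D3(BJ)/def2-SVP in the gas phase.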